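Which groups sit on or next to the reacting atoms in `C[C:2](=[CH2:6])[CH:7]=[O:5].C1[CH:1]=[CH:4]1>>C[C:2]1=[CH:7][O:5][C@H:4]2C[C@H:1]2[CH2:6]1`? The step drawn here, read from left to right, is a hetero-Diels-Alder reaction of a heterodiene with an alkene.

What does the heterodiene bring? In `C[C:2](=[CH2:6])[CH:7]=[O:5]` the four reacting atoms run in a chain: O5, C7, C2, C6. O5 is the oxygen of an aldehyde group, and C7 is the aldehyde carbon, bearing one hydrogen. C2 carries a methyl group, the one substituent on this chain beyond hydrogen. C6 is a methylene end with two hydrogens. The double bonds are C6-C2 and C7-O5, with the single bond C2-C7 between them.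

What does the alkene bring? `C1[CH:1]=[CH:4]1` is a ring of three carbons. C1 and C4 are the two ring carbons joined by the double bond, and each bears one hydrogen. The third ring atom is a methylene carbon that carries no label and has no bond on the list of changes.

Which bonds form? Two bonds form. C6-C1 joins the methylene end of the heterodiene to one alkene carbon, and O5-C4 joins the oxygen to the other.

Which bonds change their order? C7-O5 drops to a single bond, and so does C6-C2. C2-C7 rises to a double bond. C1-C4 drops to a single bond and remains in the three-membered ring.

What is new in the product, `C[C:2]1=[CH:7][O:5][C@H:4]2C[C@H:1]2[CH2:6]1`? It has a six-membered ring containing oxygen, fused at C1-C4 to the three-membered ring. O5 is now an ether oxygen between C4 and C7, the methyl group stands on the double bond at C2, and C1 and C4 are stereocentres.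

Barriers from the separated molecules, in electronic energy, in the gas phase, on geometries optimised at B3LYP-D3(BJ)/def2-SVP. This step's numbers are for its exo transition state, which lies above the endo one. 12.4 kcal/mol at B3LYP-D3(BJ)/def2-SVP, 15.6 kcal/mol at B3LYP-D3(BJ)/def2-TZVP: this step's barrier moves by +3.2 kcal/mol between the two. For that change the class's median is +3.8 kcal/mol over 153 steps computed alike; eight of ten lie between +3.0 kcal/mol and +4.5 kcal/mol; this step lies inside that span. In eight of ten or more of these steps the class's median, added to the barrier at B3LYP-D3(BJ)/def2-SVP, gave the barrier at B3LYP-D3(BJ)/def2-TZVP to within 0.8 kcal/mol: on a next step of the class computed alike allow for that much. Held against this step: the sum, 16.2 kcal/mol, lies 0.6 kcal/mol from the barrier at B3LYP-D3(BJ)/def2-TZVP, 15.6 kcal/mol: inside the allowance.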